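Start with what is drawn: `C[N-:1][N+:7]#[C:6]C(F)(F)F.C[C:3](c1c(F)c(F)c(F)c(F)c1F)=[O:5]>>C[N:1]1[N:7]=[C:6](C(F)(F)F)[O:5][C@:3]1(C)c1c(F)c(F)c(F)c(F)c1F`. In `C[N-:1][N+:7]#[C:6]C(F)(F)F`, N1 carries a methyl group and the negative formal charge, N7 carries the positive formal charge, and C6 carries a trifluoromethyl group. In `C[C:3](=[O:5])c1c(F)c(F)c(F)c(F)c1F`, C3 bears a methyl group and a pentafluorophenyl ring, and O5 is its carbonyl oxygen. Two bonds must form, C6-O5 and N1-C3, so a ring of five atoms closes. O5-C3 drops to a single bond, and C6-N7 drops from a triple to a double bond. As drawn, from left to right, this step is a 1,3-dipolar cycloaddition of a nitrile imine to a carbonyl group.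

How high is the barrier of this step? A sceptic asks something else before accepting any figure: which energy is meant, and counted from where? Unless something else is named, barriers are counted from the separated molecules and given in electronic energy, in the gas phase, at ωB97M-V/def2-TZVP//B3LYP-D3(BJ)/def2-SVP. The reference figure is a barrier of 7.7 kcal/mol above the separated molecules, in electronic energy at ωB97M-V/def2-TZVP//B3LYP-D3(BJ)/def2-SVP in the gas phase.

What has to be added to that bare figure? The vibrations of the nuclei come next, and with zero-point energy the calculation arrives at a barrier of 8.5 kcal/mol above the separated molecules, in electronic energy with zero-point energy at ωB97M-V/def2-TZVP//B3LYP-D3(BJ)/def2-SVP in the gas phase. Enthalpy brings a barrier of 8.1 kcal/mol above the separated molecules, in enthalpy at ωB97M-V/def2-TZVP//B3LYP-D3(BJ)/def2-SVP in the gas phase.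

The next question is what the free energy of activation is. It is the gap between the starting state and the transition state that enters a rate expression at a given temperature. Here it comes out as a barrier of 23.1 kcal/mol above the separated molecules, in free energy (harmonic, 1 atm) at ωB97M-V/def2-TZVP//B3LYP-D3(BJ)/def2-SVP in the gas phase. Seen as a shift, at B3LYP-D3(BJ)/def2-SVP in the gas phase, free energy (harmonic, 1 atm) in place of electronic energy raises the barrier, counted from the separated molecules, by 15.4 kcal/mol.

Does that figure depend on how the low modes are handled? The calculation answers with a barrier of 23.7 kcal/mol above the separated molecules, in free energy (low modes after Grimme, 1 atm) at ωB97M-V/def2-TZVP//B3LYP-D3(BJ)/def2-SVP in the gas phase. And what of the standard state? The harmonic route then gives a barrier of 21.2 kcal/mol above the separated molecules, in free energy (harmonic, 1 M) at ωB97M-V/def2-TZVP//B3LYP-D3(BJ)/def2-SVP in the gas phase. The route with the treated low modes gives a barrier of 21.8 kcal/mol above the separated molecules, in free energy (low modes after Grimme, 1 M) at ωB97M-V/def2-TZVP//B3LYP-D3(BJ)/def2-SVP in the gas phase.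

So far every count has begun at the separated molecules. From where else can it begin? The two partners also form a complex, the minimum at the reactant end of the path. Counted from there, the saddle point stands at a barrier of 14.1 kcal/mol above the complex of the two partners, in electronic energy at ωB97M-V/def2-TZVP//B3LYP-D3(BJ)/def2-SVP in the gas phase. The free-energy count from that complex is a barrier of 16.3 kcal/mol above the complex of the two partners, in free energy (harmonic, 1 atm) at ωB97M-V/def2-TZVP//B3LYP-D3(BJ)/def2-SVP in the gas phase.

How far apart do the two zeros lie? Counted from the complex of the two partners the barrier in electronic energy at B3LYP-D3(BJ)/def2-SVP in the gas phase is 9.4 kcal/mol higher than counted from the separated molecules. The depth of the complex is no sharp number here: in a double-zeta basis close partners borrow each other's basis functions, and that lowers both the complex and the transition state by a few kcal/mol against the separated molecules.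

Where does the step lead, once the ring has closed? The step shows a reaction energy that comes to -39.6 kcal/mol between the minima at the two ends of the path, in electronic energy at B3LYP-D3(BJ)/def2-SVP in the gas phase. It also has a reaction energy that comes to -48.4 kcal/mol between the minima at the two ends of the path, in electronic energy at ωB97M-V/def2-TZVP//B3LYP-D3(BJ)/def2-SVP in the gas phase.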